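The forecaster saw the structures and was told which bonds change. It saw no energy, no length and no other number from the calculation. The reaction as drawn is `c1ccc([C:9]#[N+:8][CH2-:5])cc1.c1coc(C[C:6]#[CH:2])n1>>c1ccc([C:9]2=[N:8][CH2:5][C:6](Cc3ncco3)=[CH:2]2)cc1`.

The step drawn here, read from left to right, is a 1,3-dipolar cycloaddition of a nitrile ylide to an alkyne.

Partner A is `[CH2-:5][N+:8]#[C:9]c1ccccc1`, which bears C5, N8 and C9, and partner B is `[CH:2]#[C:6]Cc1ncco1`, which bears C2 and C6. In partner A, N8 stands between the methylene carbon C5 and C9, and C9 bears a phenyl ring. In partner B, C2 is the terminal alkyne carbon and C6 is the internal one, which carries a methylene group leading to the oxazole ring. C9-C2 forms and C5-C6 forms, and nothing is drawn as breaking. The product holds a five-membered ring.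

Which forming bond should be the shorter at the transition state? The forecaster reasoned that C5 would be the nucleophilic end of partner A, but that is probably mistaken, since in a nitrile ylide of this kind the nucleophilic end is usually the nitrile carbon, here C9. The forecaster judged that the alkyne would offer no strong polarization, and that the occupied orbital of the dipole would do the donating. The contact of C5 with C6 was therefore expected to be the shorter one, and the contact of C9 with C2, at the phenyl-bearing end, was expected to be the longer one.

Where should the transition state lie on the path? The forecaster expected the large release of energy to place it early, with long forming bonds.

How high should the barrier be? The forecaster reasoned that partner A would be a very reactive dipole and that the new bonds would pay back much energy. Against that, the forecaster argued that the unactivated alkyne and the loss of its linearity would push the barrier up.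

What stands between the two ends of the path? The path has a single stage, and its saddle point has a single imaginary frequency of 329i cm-1. C5-C6 makes up 74% of the stretching of the two forming bonds in the imaginary mode, and C9-C2 makes up 26% of the stretching of the two forming bonds in the imaginary mode.

How long are the forming bonds there? The optimised structure has C9-C2 at 2.46 Å at the transition state. The forecast of 2.70 Å for C9-C2 was 0.24 Å too long. The other forming bond comes in with C5-C6 at 2.50 Å. The forecast of 2.25 Å for C5-C6 was 0.25 Å too short. C9-C2 at the transition state, 2.46 Å, is shorter than C5-C6, 2.50 Å. The finished ring carries C9-C2 at 1.48 Å at the product end of the path and C5-C6 at 1.50 Å.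

How far have the bonds come at the saddle point? The charges are IAO charges and the bond orders are of Wiberg's kind, in the IAO basis, at B3LYP-D3(BJ)/def2-SVP. The two new contacts carry a C9-C2 bond order of 0.21 at the transition state and a C5-C6 bond order of 0.20. Within the partners the calculation has a C2-C6 bond order of 2.65 and a C5-N8 bond order of 1.48. C5-C6 and C9-C2 are about equally far along at the transition state. On average the two forming bonds stand at 19% of their change in bond order at the transition state. The blind forecast that the transition state would be early holds: the saddle point is early.

Does charge pass between the partners? Partner A has given up 0.11 e of charge at the transition state, and partner B has taken up 0.11 e of charge at the transition state.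

What remains is the energy. What follows is electronic energy at ωB97M-V/def2-TZVP on geometries from B3LYP-D3(BJ)/def2-SVP in the gas phase, with each barrier counted from the complex of the two partners, wherever nothing else is named. Across the whole step the calculation has a reaction energy of -93.0 kcal/mol in electronic energy between the minima at the two ends of the path at ωB97M-V/def2-TZVP//B3LYP-D3(BJ)/def2-SVP in the gas phase.

What does it cost to bring each partner into its shape at the saddle point? The electronic distortion energy of partner A at B3LYP-D3(BJ)/def2-SVP in the gas phase, 9.3 kcal/mol, is larger than that of partner B, 7.4 kcal/mol. The 9.3 kcal/mol of electronic energy to distort partner A, the 7.4 kcal/mol of electronic energy to distort partner B and the electronic interaction energy of -12.4 kcal/mol between them add up to the barrier of 4.3 kcal/mol in electronic energy above the separated molecules at B3LYP-D3(BJ)/def2-SVP in the gas phase.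

The climb that the step has to make comes out as a barrier of 12.4 kcal/mol in electronic energy above the complex of the two partners at ωB97M-V/def2-TZVP//B3LYP-D3(BJ)/def2-SVP in the gas phase. The blind forecast of 8.0 kcal/mol for the barrier in electronic energy above the complex of the two partners at ωB97M-V/def2-TZVP//B3LYP-D3(BJ)/def2-SVP in the gas phase was 4.4 kcal/mol too low.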